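Start from what is drawn. Partner A is `CC[CH:7]=[N+:8]=[N-:9]`, which bears C7, N8 and N9, and partner B is `C/[CH:6]=[CH:2]/C=O`, which bears C2 and C6. The whole change is `CC[CH:7]=[N+:8]=[N-:9].C/[CH:6]=[CH:2]/C=O>>CC[C@@H:7]1[N:8]=[N:9][C@@H:6](C)[C@@H:2]1C=O`. C7 carries a hydrogen and an ethyl group and is bonded to N8. N9 is the terminal nitrogen and holds the formal negative charge, while N8 holds the positive one. On the other molecule, C2 is the alkene carbon that bears the aldehyde group, and C6 is the alkene carbon that bears a methyl group. Two new bonds are needed: C7-C2 forms and N9-C6 forms. C2-C6 drops to a single bond, and C7-N8 drops to a single bond. The product is a five-membered ring with the ethyl, aldehyde and methyl groups on its three carbons.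

What would one say with only the drawings? The forecaster reasoned that C7 was the nucleophilic end of its molecule. It reasoned, mistakenly, that C2 was the electrophilic site of the enal because the carbonyl group should pull electron density from it; in fact the carbonyl makes the β carbon, C6, the electrophilic end of the alkene. The forecaster concluded that the two new bonds should grow unevenly, with C7-C2 shorter and further along and N9-C6 longer and trailing. For the height of the climb, the forecaster thought that additions of this kind should cost little, and that the methyl group on C6 would get in the way at the nitrogen end and would dull the alkene somewhat.

Now the saddle point itself, where the reacting atoms form a ring of five atoms and the aldehyde's carbonyl group is s-trans to the reacting C2-C6 double bond. The optimised structure has 2.29 Å for C7-C2 and 2.13 Å for N9-C6 at the transition state. On the carbon-carbon contact, the forecast of 2.25 Å for C7-C2 is 0.04 Å shorter than the calculated value and counts as a hit. The forecast of 2.55 Å for N9-C6 is 0.42 Å longer than the calculated value.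

How far has each bond come? A note on terms: by bond order is meant the Wiberg bond order in the IAO basis, by charge the IAO charge, at B3LYP-D3(BJ)/def2-SVP. In those terms C7-C2 has covered 33% of the way to its product bond order at the transition state, and N9-C6 has covered 37% of the way to its product bond order. Regarding which of the two has the edge, the blind forecast that C7-C2 would be further along than N9-C6 at the transition state does not hold: at the transition state, N9-C6 and C7-C2 are about equally far along. The calculation also finds a synchronicity of 0.93 at the transition state, and the transition state is early.

Which partner gives electrons? At this geometry partner A has given up 0.14 e of charge at the transition state. The frontier orbitals speak to the same question: the gap from the HOMO of partner A to the LUMO of partner B at B3LYP-D3(BJ)/def2-SVP, 4.1 eV, is smaller than the gap from the HOMO of partner B to the LUMO of partner A at B3LYP-D3(BJ)/def2-SVP, 5.7 eV.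

What does bending each partner into shape cost? Convention for my energies: the level is B3LYP-D3(BJ)/def2-TZVP//B3LYP-D3(BJ)/def2-SVP in the gas phase and the energies are given in electronic energy with zero-point energy, unless something else is named; a barrier is counted from the separated molecules. For the bending, the electronic distortion energy of partner B at B3LYP-D3(BJ)/def2-SVP in the gas phase, 8.2 kcal/mol, is smaller than that of partner A, 19.6 kcal/mol.

How high is the step, then? The climb comes out as a 12.3 kcal/mol barrier in electronic energy with zero-point energy above the separated molecules at B3LYP-D3(BJ)/def2-TZVP//B3LYP-D3(BJ)/def2-SVP in the gas phase. For the height, the blind forecast of 11.0 kcal/mol for the barrier in electronic energy with zero-point energy above the separated molecules at B3LYP-D3(BJ)/def2-TZVP//B3LYP-D3(BJ)/def2-SVP in the gas phase lies 1.3 kcal/mol under the calculated value and counts as a hit. The step ends with a reaction energy of -20.3 kcal/mol in electronic energy with zero-point energy between the separate, relaxed molecules of the two sides at B3LYP-D3(BJ)/def2-TZVP//B3LYP-D3(BJ)/def2-SVP in the gas phase. On the same geometries the more reliable ωB97M-V/def2-TZVP gives this step a reaction energy of -31.3 kcal/mol with zero-point energy.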